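The task is to follow the reaction `C1CC[S:1]C1.C=C[CH2:3][Cl:5]>>C=C[CH2:3][S+:1]1CCCC1.[Cl-:5]` along its path and to state which bonds change, in what order, and how high the barrier is. The sulfide `C1CC[S:1]C1` is a ring of five atoms, four carbons and one sulfur. S1 is that sulfur, with a ring methylene on each side of it. In `C=C[CH2:3][Cl:5]`, C3 is a methylene carbon that carries Cl5 and stands next to the vinyl group. One bond forms and one breaks: S1-C3 forms, C3-Cl5 breaks. Neither the ring nor the vinyl group gains or loses a bond as drawn. On the right S1 has three carbons bonded to it, the two ring methylenes and C3, and a positive formal charge, while Cl5 stands alone as chloride. The left side is neutral; the right side holds a cation and an anion.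

As drawn, from left to right, this step is a bimolecular alkylation of a sulfide by an alkyl halide to a sulfonium salt.

From the structures alone, one would expect S1 to attack C3 opposite Cl5 and to displace it in the same motion. The forecaster reasoned that the path would run in one stage with no intermediate. The forecaster expected a late transition state, since two neutral partners should give a charged pair. The forecaster inferred that C3-Cl5 would change before S1-C3. The vinyl group next to C3 should lower the barrier, and the forecaster guessed a figure for it.

In the calculation, barriers are counted from the complex of the two partners; unless something else is named they are given in electronic energy, in a conductor-like polarizable continuum model of acetonitrile, at B3LYP-D3(BJ)/ma-def2-SVP (with p functions on hydrogen); the geometries were optimised in that medium too. The bond orders are of Wiberg's kind, in the IAO basis and the charges are IAO charges.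

How many stages does the path have? The blind forecast that the path would run in one stage holds: the path has a single stage.

For S1-C3 and C3-Cl5, 26% into the stretch of the path in which the bonds change, the electronic energy at B3LYP-D3(BJ)/ma-def2-SVP (with p functions on hydrogen) in a conductor-like polarizable continuum model of acetonitrile stands at 8.3 kcal/mol above the complex of the two partners; S1-C3 is 2.84 Å long (bond order 0.14), C3-Cl5 is 2.24 Å long (0.59).

Where does the transition state lie? The transition state lies at 43% of the stretch of the path in which the bonds change. The blind forecast that the transition state would be late does not hold: judged by how far the bond changes have come at the transition state, 45% on average (under 40% early, over 60% late), the transition state is central; the per cent of the stretch says where it lies on the way, which is another measure.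

How high is the barrier? The calculation gives a 20.3 kcal/mol barrier in electronic energy above the complex of the two partners at ωB97M-V/def2-TZVP//B3LYP-D3(BJ)/ma-def2-SVP (with p functions on hydrogen) in a conductor-like polarizable continuum model of acetonitrile. It also gives a 9.9 kcal/mol barrier in electronic energy above the complex of the two partners at B3LYP-D3(BJ)/ma-def2-SVP (with p functions on hydrogen) in a conductor-like polarizable continuum model of acetonitrile. The blind forecast of 21.0 kcal/mol for the barrier in electronic energy above the complex of the two partners at B3LYP-D3(BJ)/ma-def2-SVP (with p functions on hydrogen) in a conductor-like polarizable continuum model of acetonitrile came out 11.1 kcal/mol too high.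

Do the two bonds change together or one after the other? The blind forecast that C3-Cl5 would change before S1-C3 along the path holds: along the path S1-C3 lags behind C3-Cl5. C3-Cl5 is half changed at 35% of the stretch of the path in which the bonds change, and S1-C3 is half changed at 61% of that stretch.

Back at S1-C3 and C3-Cl5, 49% into the stretch of the path in which the bonds change, the electronic energy at B3LYP-D3(BJ)/ma-def2-SVP (with p functions on hydrogen) in a conductor-like polarizable continuum model of acetonitrile stands at 9.7 kcal/mol above the complex of the two partners; S1-C3 is 2.59 Å long (bond order 0.34), C3-Cl5 is 2.52 Å long (0.31).

The point at 49% of that stretch is not the path's end: its energy stands 20.1 kcal/mol above the minimum at the product end of the path. The calculation finds a reaction energy in electronic energy between the minima at the two ends of the path at B3LYP-D3(BJ)/ma-def2-SVP (with p functions on hydrogen) in a conductor-like polarizable continuum model of acetonitrile that comes to -10.4 kcal/mol.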